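`C[CH3:6].NN(N)[NH:9][C:4](=O)O`

Question: what does replacing the hydrogen on N9 of the carbamic acid by a triazan-2-yl group do to the barrier of its four-centre exchange with ethane, and what does each transition state show?

The structures as drawn come before any number. In the triazan-2-yl member the reaction is `C[CH3:6].NN(N)[NH:9][C:4](=O)O>>C[CH2:6][C:4](=O)O.NN(N)[NH2:9]`, and in the hydrogen member it is `C[CH3:6].O=[C:4](O)[NH2:9]>>C[CH2:6][C:4](=O)O.[NH3:9]`. Ethane is common to both members. C6 carries a methyl group and the hydrogen H6. C4 is the carbon of the acid group, with a doubly bonded oxygen and a hydroxyl group on it, and it is bonded to N9. Between reactants and products C6-C4 forms, the bond between N9 and H6 forms, C6-H6 breaks and C4-N9 breaks, and the reacting atoms form a ring of four atoms at the transition state. The varied group sits directly on N9, an atom that is part of one forming and one breaking bond. In one member this group is a hydrogen, in the other a nitrogen that bears two amino groups.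

The forecaster reasoned that the lone pair on N9 of the hydrogen member would be given into the carbonyl group, and that this would make the bond from C4 to N9 reluctant to break. It reasoned that neighbouring lone pairs in the triazan-2-yl member would repel one another, and that this would weaken that bond and leave C4 more open to attack by C6. The forecaster judged the effect to be limited because the cleavage at C6 and H6 would hardly feel the group on N9. The forecaster expected the triazan-2-yl member to have the lower barrier.

For the energies, barriers are counted from the separate reactants, each as the data set optimised it on its own; unless something else is named they are given in electronic energy, in the gas phase, at B3LYP-D3/TZVP. The energies are the RGD1 data set's own, at B3LYP-D3/TZVP; the set assigned each saddle point to its reaction with a trained classifier and reports no path followed from any of them at a DFT level; bond orders and charges are ours, at B3LYP-D3(BJ)/def2-SVP on the data set's geometries. On which member comes out below: the blind forecast that the triazan-2-yl member would have the lower barrier does not hold: the barrier in electronic energy at B3LYP-D3/TZVP in the gas phase (above the separate reactants, each as the data set optimised it on its own) for the hydrogen member, 75.9 kcal/mol, is lower than that for the triazan-2-yl member, 83.1 kcal/mol. The blind forecast of 3.0 kcal/mol for the gap by which the triazan-2-yl member would lie below the other, both barriers taken in electronic energy at B3LYP-D3/TZVP in the gas phase (above the separate reactants, each as the data set optimised it on its own), came out 10.2 kcal/mol too large. Put as one difference, the barrier in electronic energy at B3LYP-D3/TZVP in the gas phase (above the separate reactants, each as the data set optimised it on its own) of the triazan-2-yl member lies 7.2 kcal/mol above that of the hydrogen member.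

Now the transition states; by bond order is meant the Wiberg bond order in the IAO basis, by charge the IAO charge, at B3LYP-D3(BJ)/def2-SVP on the data set's geometries. The group stands on N9. The bond to ask about next is C4-N9: the share of its change in bond order that C4-N9 has made at the transition state of the hydrogen member, 34%, and that at the transition state of the triazan-2-yl member, 34%, are about the same. For the other bond at N9, the share of its change in bond order that H6-N9 has made at the transition state of the hydrogen member, 55%, and the share of its change in bond order that N9-H6 has made at the transition state of the triazan-2-yl member, 53%, are about the same. Within each member, at the transition state of the triazan-2-yl member, C4-N9 is less advanced than N9-H6, and at the transition state of the hydrogen member, C4-N9 is less advanced than H6-N9. At the ethane carbon, the share of its change in bond order that C6-H6 has made at the transition state of the hydrogen member, 72%, and that at the transition state of the triazan-2-yl member, 70%, are about the same. For the new carbon-carbon bond, the share of its change in bond order that C6-C4 has made at the transition state of the hydrogen member, 39%, and that at the transition state of the triazan-2-yl member, 40%, are about the same. The calculation also finds that at the transition state of the triazan-2-yl member, C6-C4 is less advanced than C6-H6, and at the transition state of the hydrogen member, C6-C4 is less advanced than C6-H6. As to position, the transition state is central in both members.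

The charges follow, beginning at the substituted atom: the charge on N9 at the transition state of the triazan-2-yl member, -0.26 e, is more positive than that at the transition state of the hydrogen member, -0.47 e. On its neighbour, the charge on C4 at the transition state of the triazan-2-yl member, 0.53 e, is more negative than that at the transition state of the hydrogen member, 0.57 e. Across the ring, the charge on C6 at the transition state of the hydrogen member, -0.50 e, and that at the transition state of the triazan-2-yl member, -0.48 e, are about the same, and the charge on H6 at the transition state of the hydrogen member, 0.29 e, and that at the transition state of the triazan-2-yl member, 0.30 e, are about the same.

What remains is the product side: the reaction energy in electronic energy at B3LYP-D3/TZVP in the gas phase (between the molecules of the two sides, each as the data set optimised it on its own) for the hydrogen member, -0.7 kcal/mol, is lower than that for the triazan-2-yl member, 13.1 kcal/mol.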